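What happens to the atoms in this step, and how high is its barrier?

Start with what sits on and next to the reacting atoms in the reaction as drawn, `CN(C)C(=O)c1ccc[c:4]([N+:1]#[C-:9])c1>>CN(C)C(=O)c1ccc[c:4]([C:9]#[N:1])c1`. As drawn, from left to right, this step is a rearrangement of an isocyanide to a nitrile.

The reactant is a benzene ring with two substituents. One is a dimethylamide group: a carbonyl carbon attached to the ring, double-bonded to oxygen and single-bonded to a nitrogen that carries two methyl groups. The other stands on C4, and it is the reacting group. C4 is a ring carbon, and its two ring neighbours each bear a hydrogen. One of those neighbours lies between C4 and the ring carbon that holds the dimethylamide group, so the two substituents stand meta to each other.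

Now look closely at the group on C4. The atom attached to the ring is N1, which carries a formal positive charge. N1 is joined by a triple bond to C9, the end atom of the group, and C9 carries a formal negative charge. In the reactant, then, C9 is bonded to N1 alone, while N1 is bonded to both C4 and C9.

Three atoms take part in the change: C4, N1 and C9. One bond forms and one breaks: C4-C9 forms, and C4-N1 breaks. The dimethylamide group and the ring hydrogens are drawn unchanged on both sides.

In the product, C4 bears C9, the triple bond between C9 and N1 remains, N1 is the end atom, and both formal charges are gone.

On geometries from B3LYP-D3(BJ)/def2-SVP throughout: electronic energies in the gas phase, with barriers from the reactant at its lowest located minimum. The barrier of this step: 42.1 kcal/mol at B3LYP-D3(BJ)/def2-SVP; 39.3 kcal/mol at B3LYP-D3(BJ)/def2-TZVP; the move, -2.8 kcal/mol. That move has a median of -2.8 kcal/mol in its class (192 steps computed alike) and runs from -3.4 kcal/mol to -2.5 kcal/mol in eight of ten: this step lies inside that span. What to allow for on a next step of this class computed alike: 0.6 kcal/mol around the barrier at B3LYP-D3(BJ)/def2-SVP with the class's median added, as in eight of ten or more of these steps. Held against this step: the sum, 39.3 kcal/mol, lies 0.0 kcal/mol from the barrier at B3LYP-D3(BJ)/def2-TZVP, 39.3 kcal/mol: inside the allowance.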